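In `C[C:7](=O)[C@H:8](C)[C:3](O)=[CH2:9]>>C[C:7](=O)[CH2:9]/[C:3](O)=[CH:8]\C`, C7-C9 has to be made and C8-C7 has to be broken: what does this step do at its labelled atoms, and what barrier does it carry? A carbon-carbon bond forms, a carbon-carbon bond breaks, a carbon-carbon single bond becomes a double bond and a carbon-carbon double bond becomes a single bond: this pattern the step shares with the other members of its class, steps that start from one molecule, all from two public data sets, all recomputed at one level. Of a structure only the changing bonds, and which of them have an atom in common, decide on membership; 10 non-hydrogen atoms is the largest member's size. The reactant is an enol that also carries a ketone. C3 bears a hydroxyl group and is joined by a double bond to C9, a methylene end, and by a single bond to C8. C8 is a stereocentre: besides C3 it bears a hydrogen, a methyl group and C7. C7 is the carbonyl carbon of the ketone, and beyond its oxygen and C8 it bears a further methyl group. The reacting atoms lie in one chain, in the order C7, C8, C3, C9, with C7 at one end and C9 at the other. At the saddle point these atoms form a ring of four atoms. C3-C9 drops to a single bond and C8-C3 rises to a double bond. The product is again an enol that carries a ketone: C9 is a methylene group between C7 and C3, and C8 bears one hydrogen and the methyl group, with the stereocentre gone. The new double bond is drawn with C9 and that methyl group on the same side. The two barriers are taken from the minimum at the reactant end of the path; one level serves throughout, B3LYP-D3(BJ)/def2-SVP, for geometries and harmonic frequencies too; free energies are for an ideal gas at 1 atm, 298.15 K; in this class one molecule passes through the saddle point. A free energy of activation holds more than the electronic barrier: the changes in zero-point energy and thermal enthalpy, and the entropy change times minus the temperature. For this step the calculation gives 55.2 kcal/mol in electronic energy and 55.4 kcal/mol in free energy: its correction is +0.2 kcal/mol. By itself the entropy term is +1.9 kcal/mol: on one molecule's way to the saddle point, translation and nearly all rotation stay as they were. 812 steps counted for the class: a median correction of -2.1 kcal/mol, four in five between -3.8 kcal/mol and -0.1 kcal/mol; this step's correction lies over that range. The rule to carry over: electronic barrier less 2.1 kcal/mol gives the barrier in free energy, within 2.0 kcal/mol for at least four in five counted steps. Here: 53.1 kcal/mol with the median correction, 55.4 kcal/mol by the calculation: 2.3 kcal/mol apart, outside the margin.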